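Notes on one ring fragmentation, for later use. The forecaster could see the structures, the bonds that change, the level and the medium. It could see no number from the calculation: no energy, no distance, no bond order.

The step as drawn: `C/C(C(=O)N(C)C)=[C:5]1\[CH2:6][C:9](=O)[O:1]1>>CC(C(=O)N(C)C)=[C:5]=[O:1].O=[C:9]=[CH2:6]`.

As drawn, from left to right, this step is a [2+2] cycloreversion of a 4-alkylidene beta-lactone to two ketenes.

Reading the drawing first. The reactant holds a four-membered ring. Going round it, O1 is joined to C5 and C9, and C6 sits between C5 and C9. C9 carries the carbonyl oxygen. C5 carries the exocyclic double bond to a carbon that bears a methyl group and the dimethylamide group. Two ring bonds break, C6-C5 and C9-O1. C6-C9 rises to a double bond, and O1-C5 rises to a double bond as well. C6 and C9, with the carbonyl oxygen, end up as `C=C=O`. C5 and O1 stay with the substituted carbon and end up as `CC(=C=O)C(=O)N(C)C`.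

The forecaster reasoned from the reverse direction, with two ketenes coming together. In that picture C6 would bond to C5 first, and O1 would close onto C9 afterwards. Run backwards, C9-O1 should be much more broken at the transition state than C6-C5, and C6-C5 should still hold the fragments together. The forecaster guessed a distance for each of the two bonds on that reasoning.

For the energy, the forecaster judged the step clearly uphill: two strong ring bonds would give way to two weaker cumulated systems. It expected the entropy of fragmentation and the conjugating amide to trim the free-energy cost somewhat, and it guessed a figure for the barrier from that balance. The forecaster reasoned that an uphill step would have a transition state resembling the separated fragments, and it concluded that the transition state would be late.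

Now the calculation. The saddle point has a single imaginary frequency of 327i cm-1.

For the carbon-carbon bond of the ring, the optimised reactant has C6-C5 measuring 1.51 Å at the reactant end of the path, and the saddle point has C6-C5 measuring 1.67 Å at the transition state. The forecast of 1.90 Å for C6-C5 came out 0.23 Å too long.

Turning to the carbon-oxygen bond of the ring, the reactant has C9-O1 measuring 1.39 Å at the reactant end of the path, and the saddle point has C9-O1 measuring 2.40 Å at the transition state. The forecast of 2.30 Å for C9-O1 came out 0.10 Å too short, which counts as a hit.

How far has each bond come? The charges are IAO charges and the bond orders are of Wiberg's kind, in the IAO basis, at B3LYP-D3(BJ)/def2-SVP. The saddle point has C6-C5 with a bond order of 0.70 at the transition state and C9-O1 with a bond order of 0.14. The other two ring bonds appear there as C6-C9 with a bond order of 1.22 and O1-C5 with a bond order of 1.46. C6-C5 has covered 30% of the way to its product bond order, and C9-O1 has covered 86% of the way to its product bond order. The two breaking bonds have made 58% of their change in bond order on average, with a synchronicity of 0.51 at the transition state. The blind forecast that the transition state would be late does not hold: the transition state is central.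

On the course of the path, along the path C9-O1 changes before C6-C5, and the path has a single stage. C9-O1 makes up 72% of the stretching of the two breaking bonds in the imaginary mode.

Charges next, each atom at both points. The ring oxygen carries a charge of -0.34 e on O1 at the reactant end of the path and then a charge of -0.54 e on O1 at the transition state. The carbon that stays bonded to that oxygen carries a charge of 0.18 e on C5 at the reactant end of the path and then a charge of 0.28 e on C5 at the transition state.

That leaves the energetics. What follows is free energy (low modes after Grimme, 1 atm) at ωB97M-V/def2-TZVP on geometries from B3LYP-D3(BJ)/def2-SVP in the gas phase wherever nothing else is named, with each barrier counted from the reactant at its lowest located minimum. The overall step comes with a reaction energy in free energy (low modes after Grimme, 1 atm) between the separate, relaxed molecules of the two sides at ωB97M-V/def2-TZVP//B3LYP-D3(BJ)/def2-SVP in the gas phase that comes to 10.0 kcal/mol.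

Two continuum media come next. Going from the gas phase to a conductor-like polarizable continuum model of acetonitrile at B3LYP-D3(BJ)/def2-SVP, in electronic energy, lowers the barrier, counted from the reactant at its lowest located minimum, by 5.9 kcal/mol. Going from the gas phase to a conductor-like polarizable continuum model of toluene at B3LYP-D3(BJ)/def2-SVP, in electronic energy, lowers the barrier, counted from the reactant at its lowest located minimum, by 3.0 kcal/mol.

Last, the climb itself across the functionals. The barrier in free energy (low modes after Grimme, 1 atm) above the reactant at its lowest located minimum in the gas phase, always with the saddle point and the minima on both sides as optimised at B3LYP-D3(BJ)/def2-SVP, comes to 44.2 kcal/mol at B3LYP-D3(BJ)/def2-SVP, 44.7 kcal/mol at B3LYP-D3(BJ)/6-31G(d), 49.9 kcal/mol at M06-2X/6-31G(d), 45.0 kcal/mol at PBE0-D3(BJ)/def2-TZVP and 45.8 kcal/mol at ωB97M-V/def2-TZVP. The blind forecast of 42.0 kcal/mol for the barrier in free energy (low modes after Grimme, 1 atm) above the reactant at its lowest located minimum at ωB97M-V/def2-TZVP//B3LYP-D3(BJ)/def2-SVP in the gas phase came out 3.8 kcal/mol too low.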